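As drawn, `CC[C:6]#[N+:5][N-:3]C.C[C:7]#[CH:2]>>CC[c:6]1[n:5][n:3](C)[cH:2][c:7]1C` places an ethyl group on C6 and a methyl group on N3 of one reactant, and on the other a methyl group on C7, while C2 carries one hydrogen. The step drawn here, read from left to right, is a 1,3-dipolar cycloaddition of a nitrile imine to an alkyne.

The nitrile imine `CC[C:6]#[N+:5][N-:3]C` offers a chain of three reacting atoms: C6, N5 and N3. C6 is joined to N5 by a triple bond. N5 carries the formal positive charge and bears no substituent, and N3, at the other end of the chain, carries the formal negative charge. The alkyne `[CH:2]#[C:7]C` offers two reacting atoms, C7 and C2, joined by a triple bond, with C2 at the terminus of the molecule.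

Two bonds form, and each joins one end of the chain to one end of the alkyne. C6-C7 is the new carbon-carbon bond and links the carbon bearing the ethyl group to the carbon bearing the methyl group. N3-C2 is the new carbon-nitrogen bond and links the methyl-bearing nitrogen to the terminal carbon of the alkyne. C6-N5 and C7-C2 are triple bonds in the reactants, and neither stays triple in the product. The link N5-N3 is retained. At the saddle point the reacting atoms form a ring of five atoms.

The product `CC[c:6]1[n:5][n:3](C)[cH:2][c:7]1C` is neutral and holds a new five-membered ring with the two nitrogens adjacent. In it, N5 still bears no substituent, and C2 keeps its hydrogen.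

Gas phase, electronic energies, barriers from the separated molecules; the geometries come from B3LYP-D3(BJ)/def2-SVP. This step's barrier reads 6.2 kcal/mol at B3LYP-D3(BJ)/def2-SVP and 8.5 kcal/mol at B3LYP-D3(BJ)/def2-TZVP, a move by +2.3 kcal/mol. In its class, 103 steps computed alike, the same change comes to +2.5 kcal/mol in the median and to between +2.0 kcal/mol and +3.6 kcal/mol in eight of ten: this step lies inside that span. Add the class's median to a barrier at B3LYP-D3(BJ)/def2-SVP: in eight of ten or more of these steps the sum lay within 1.1 kcal/mol of the barrier at B3LYP-D3(BJ)/def2-TZVP; on a next step of the class allow for as much. Tried on this step: 8.7 kcal/mol expected, 8.5 kcal/mol found at B3LYP-D3(BJ)/def2-TZVP: off by 0.2 kcal/mol, inside the allowance.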